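`COC(=O)[C:6](C#N)=[N+:4]=[N-:9].C[C:8]#[C:5]Br>>COC(=O)[C@:6]1(C#N)[N:4]=[N:9][C:5](Br)=[C:8]1C`

`C=C[C:6](C(=O)OC)=[N+:4]=[N-:9].C[C:8]#[C:5]Br>>C=C[C@@:6]1(C(=O)OC)[N:4]=[N:9][C:5](Br)=[C:8]1C`

The two reactions drawn here belong to one class: read from left to right, each is a 1,3-dipolar cycloaddition of a diazo compound to an alkyne.

Same in both: the alkyne, the methyl ester group on C6, and the diazo unit, with C6 as the diazo carbon, N4 as the central nitrogen and N9 as the terminal one. The alkyne carries a methyl group on C8 and a bromine on C5. In each reaction two bonds form, C6-C8 and N9-C5, and nothing breaks outright as drawn. C6-N4 drops to a single bond, and C8-C5 drops from a triple to a double bond. N4 and N9 are drawn doubly bonded on both sides, and their formal charges are gone in the products.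

The one changed group sits directly on C6, an atom that gains a bond: a cyano group in the cyano member, a vinyl group in the vinyl member. Its own atoms form no new bond in either case.

Products: a ring of five atoms, C6, N4, N9, C5 and C8. C6 is now a saturated carbon drawn as a stereocentre, holding the ester group and the changed group. Bromine stays on C5 and methyl on C8.

Both levels use one set of geometries, optimised at B3LYP-D3(BJ)/def2-SVP; electronic energy and the gas phase apply to every barrier here; which barrier is the lower is said only for gaps over 1.0 kcal/mol; the zero of both barriers is the separated molecules.

For the cyano member the barrier at B3LYP-D3(BJ)/def2-SVP is 16.6 kcal/mol, for the vinyl member it is 16.1 kcal/mol; the gap, 0.5 kcal/mol, is too close to call.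

At ωB97M-V/def2-TZVP the barrier is 22.5 kcal/mol for the cyano member and 20.8 kcal/mol for the vinyl member; the vinyl member's is the lower by 1.7 kcal/mol.

The barriers move by +5.9 kcal/mol for the cyano member and by +4.7 kcal/mol for the vinyl member between B3LYP-D3(BJ)/def2-SVP and ωB97M-V/def2-TZVP; with its sign, as the vinyl member's barrier less the cyano member's, the gap reads -0.5 kcal/mol and then -1.7 kcal/mol: a move of 1.2 kcal/mol.

Over 327 counted pairs, made of 313 reactions of this class, 3.5 kcal/mol is the median size of a barrier's move and 0.4 kcal/mol that of a gap's; eight of ten gaps move by 1.1 kcal/mol or less; among the 226 pairs with a called gap at B3LYP-D3(BJ)/def2-SVP the order is the same at ωB97M-V/def2-TZVP for 209, the other way round for 4 and too close to call for 13; this pair is among those counted.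

If a further pair of this class is in question, carry the gap over from B3LYP-D3(BJ)/def2-SVP to ωB97M-V/def2-TZVP unchanged and allow 1.1 kcal/mol, which covers eight cases of ten; a barrier by itself moves by 3.5 kcal/mol in the median, at least twice as far as a gap (0.4 kcal/mol); none of these numbers says how accurate either level is.

This pair's own move of the gap, 1.2 kcal/mol, lies beyond the 1.1 kcal/mol that covers eight cases of ten; at B3LYP-D3(BJ)/def2-SVP the two are too close to call; at ωB97M-V/def2-TZVP the vinyl member has the lower barrier.

How often such an estimate holds was counted on some computed cases of the class; for further cases it may hold less often.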